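`C1CC1[NH2+:6][BH3-:7].C1CC1[N:1]=[CH2:9]>>C1CC1[NH:6][BH2:7].C1CC1[NH:1][CH3:9]`

`COC[NH2+:6][BH3-:7].C1CC1[N:1]=[CH2:9]>>COC[NH:6][BH2:7].C1CC1[NH:1][CH3:9]`

The two reactions drawn here belong to one class: read from left to right, each is a transfer of two hydrogens from an amine borane to an imine.

In the cyclopropyl member and the methoxymethyl member alike, the imine carries a cyclopropyl group on N1, and N1 is drawn doubly bonded to C9, a terminal methylene carbon. The partner in each is an amine borane. Its N6 bears a formal positive charge and is bonded to H6, to a further hydrogen, to B7 and to one carbon group; its B7 bears a formal negative charge and carries H7 and two further hydrogens. The same bonds change as drawn in both reactions: H6-N6 and B7-H7 break, while H6-N1 and H7-C9 form. C9-N1 drops to a single bond. N6 and B7 stay bonded to each other, and the products are drawn with no formal charges.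

The one group that differs stands directly on N6, an atom of a breaking bond. In the cyclopropyl member it is a cyclopropyl group, attached through a ring carbon; in the methoxymethyl member it is a methoxymethyl group, attached through a methylene carbon that carries a methoxy oxygen. One product is an aminoborane that keeps this group on N6. The other, common to both members, is a secondary amine: N1 holds the former H6, the cyclopropyl group and C9, now a methyl carbon bearing the former H7.

The energies at both levels rest on the geometries optimised at B3LYP-D3(BJ)/def2-SVP; no lower barrier is named where the two lie within 1.0 kcal/mol; the two barriers have the same kind of zero: the separated molecules; the numbers compared are electronic energies in the gas phase.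

At B3LYP-D3(BJ)/def2-SVP the barrier is 5.6 kcal/mol for the cyclopropyl member and 7.5 kcal/mol for the methoxymethyl member: the cyclopropyl member has the lower barrier, by 1.9 kcal/mol.

The cyclopropyl member's barrier stands at 10.1 kcal/mol and the methoxymethyl member's at 12.7 kcal/mol at B3LYP-D3(BJ)/def2-TZVP: the cyclopropyl member has the lower barrier, by 2.6 kcal/mol.

Between B3LYP-D3(BJ)/def2-SVP and B3LYP-D3(BJ)/def2-TZVP the two barriers move by +4.5 kcal/mol (the cyclopropyl member) and +5.2 kcal/mol (the methoxymethyl member); taken as the methoxymethyl member's barrier less the cyclopropyl member's, the gap is +1.9 kcal/mol at B3LYP-D3(BJ)/def2-SVP and +2.6 kcal/mol at B3LYP-D3(BJ)/def2-TZVP, a move of 0.7 kcal/mol.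

For the 77 pairs counted in this class, which 79 reactions make up, a single barrier moves by a median of 4.7 kcal/mol, the gap of a pair by a median of 0.4 kcal/mol, signs left aside; eight of ten gaps stay within 0.9 kcal/mol; of the 45 pairs whose gap is called at B3LYP-D3(BJ)/def2-SVP, the order at B3LYP-D3(BJ)/def2-TZVP is the same in 36, the reverse in none and too close to call in 9; this pair is among those counted.

Where a further pair of the class comes in, take the gap at B3LYP-D3(BJ)/def2-SVP as the estimate of the gap at B3LYP-D3(BJ)/def2-TZVP, usually to within 0.9 kcal/mol; a barrier by itself moves by 4.7 kcal/mol in the median, at least twice as far as a gap (0.4 kcal/mol); these numbers leave aside how near either level comes to the truth.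

Worked on this pair: a move of 0.7 kcal/mol, within the allowance of 0.9 kcal/mol; the cyclopropyl member has the lower barrier at B3LYP-D3(BJ)/def2-SVP and at B3LYP-D3(BJ)/def2-TZVP alike: the order holds.

How often such an estimate holds was counted on some computed cases of the class; for further cases it may hold less often.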